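`Br[C:3]([CH:8]=[CH2:5])=[CH2:9].COC(=O)[C:7](Br)=[CH2:1]`

Let us draw the ring of reacting atoms as it stands at the saddle point: six carbons, C5, C8, C3, C9, C7 and C1, and we go round them in that order. The diene is `Br[C:3]([CH:8]=[CH2:5])=[CH2:9]`, with bromine on C3, and it reacts in its s-cis form. Its partner is `COC(=O)[C:7](Br)=[CH2:1]`, where C7 carries both a bromine and the methyl ester group, and C1 is a plain methylene end. The approach we have is the endo one.

Now the bonds. C5-C1 forms and C9-C7 forms, and these two close the cyclohexene `COC(=O)[C@@:7]1(Br)[CH2:9][C:3](Br)=[CH:8][CH2:5][CH2:1]1`. Inside the diene, C5-C8 drops to a single bond, C3-C9 drops to a single bond, and C8-C3 rises to a double bond. In the partner, C1-C7 drops to a single bond. So C7 ends up as a carbon with four different neighbours, and the ring keeps one double bond, with bromine still on C3.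

What does this reorganisation cost, and how does the answer depend on the level we ask? Before any energy goes on the board we fix our convention: what follows is electronic energy at B3LYP-D3(BJ)/def2-SVP in the gas phase wherever nothing else is named, with each barrier counted from the separated molecules. All structures, the saddle point and the minima on both sides of it, were optimised there, and every other level is a single point on those structures.

At the geometry's own level we write a barrier in electronic energy above the separated molecules at B3LYP-D3(BJ)/def2-SVP in the gas phase that comes to 9.3 kcal/mol. The step comes with a -51.3 kcal/mol reaction energy in electronic energy between the separate, relaxed molecules of the two sides at B3LYP-D3(BJ)/def2-SVP in the gas phase.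

We keep the basis set and take the name without its dispersion term, and we get a barrier in electronic energy above the separated molecules at B3LYP/def2-SVP//B3LYP-D3(BJ)/def2-SVP in the gas phase that comes to 20.9 kcal/mol. As for the shift, set against B3LYP-D3(BJ)/def2-SVP, B3LYP/def2-SVP//B3LYP-D3(BJ)/def2-SVP raises the barrier, counted from the separated molecules, by 11.6 kcal/mol, both in electronic energy in the gas phase.

Next we put the term back and change the basis set, which leaves us with a barrier in electronic energy above the separated molecules at B3LYP-D3(BJ)/def2-TZVP//B3LYP-D3(BJ)/def2-SVP in the gas phase that comes to 13.7 kcal/mol. Here, set against B3LYP-D3(BJ)/def2-SVP, B3LYP-D3(BJ)/def2-TZVP//B3LYP-D3(BJ)/def2-SVP raises the barrier, counted from the separated molecules, by 4.4 kcal/mol, both in electronic energy in the gas phase.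

Then another name with that second basis set: the board now shows a barrier in electronic energy above the separated molecules at M06-2X/def2-TZVP//B3LYP-D3(BJ)/def2-SVP in the gas phase that comes to 16.2 kcal/mol. For this one, set against B3LYP-D3(BJ)/def2-SVP, M06-2X/def2-TZVP//B3LYP-D3(BJ)/def2-SVP raises the barrier, counted from the separated molecules, by 6.8 kcal/mol, both in electronic energy in the gas phase.

One level remains, and for it set against B3LYP-D3(BJ)/def2-SVP, ωB97X-D/def2-SVP//B3LYP-D3(BJ)/def2-SVP raises the barrier, counted from the separated molecules, by 4.7 kcal/mol, both in electronic energy in the gas phase.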